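The frontier orbital energies of the two molecules in `CC(C)OC[C:2]#[CH:6].C[S:3][OH:1]>>CC(C)OC[C:2](=[CH2:6])[S@@:3](C)=[O:1]` make the starting point. Partner A is `[CH:6]#[C:2]COC(C)C`, which bears C2 and C6, and partner B is `C[S:3][OH:1]`, which bears O1, S3 and H1. For partner A the calculation places the HOMO of partner A at -7.2 eV at B3LYP-D3(BJ)/def2-SVP and the LUMO of partner A at 0.6 eV at B3LYP-D3(BJ)/def2-SVP; for partner B it places the HOMO of partner B at -6.1 eV at B3LYP-D3(BJ)/def2-SVP and the LUMO of partner B at -0.1 eV at B3LYP-D3(BJ)/def2-SVP. Which pairing of an occupied with an empty orbital lies closer? The gap from the HOMO of partner B to the LUMO of partner A at B3LYP-D3(BJ)/def2-SVP, 6.7 eV, is smaller than the gap from the HOMO of partner A to the LUMO of partner B at B3LYP-D3(BJ)/def2-SVP, 7.2 eV.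

The step drawn here, read from left to right, is a syn addition of a sulfenic acid to an alkyne over five centres, giving the vinyl sulfoxide. Two bonds form, C6-H1 and C2-S3, and one breaks, O1-H1, while C6-C2 drops from a triple to a double bond and S3-O1 rises from a single to a double bond. C6 is the alkyne end that carries one hydrogen; C2 carries the methylene group joined through oxygen to the isopropyl group. S3 bears a methyl group and O1, and O1 bears H1, so H1 has to pass from O1 to C6, and S3 has to attach to C2. In the product S3 bears C2, the methyl group and O1, and C6 has become a methylene end. Neither the methyl group on S3 nor the ether chain on C2 takes part in any drawn bond change.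

For what follows, bond orders are Wiberg bond orders in the IAO basis and charges are IAO charges, at B3LYP-D3(BJ)/def2-SVP. How long are the three bonds at the saddle point, and how far has each come? The optimised structure has C6-H1 at 1.53 Å and C2-S3 at 2.32 Å and O1-H1 at 1.11 Å at the transition state. Against these stand O1-H1 measuring 0.97 Å at the reactant end of the path, C6-H1 measuring 1.10 Å at the product end of the path and C2-S3 measuring 1.84 Å. The same structure shows a C6-H1 bond order of 0.30 at the transition state, a C2-S3 bond order of 0.39 and an O1-H1 bond order of 0.57. At this point the alkyne unit has a C6-C2 bond order of 2.38. In terms of progress, C2-S3 stands at 46% of its change in bond order, and C6-H1 stands at 31% of its change in bond order. What of the two bonds at H1, the atom in transit? Here O1-H1 and C6-H1 are about equally far along at the transition state, and along the path O1-H1 and C6-H1 change together. Does the path pass through any separate stage, and where between reactant and product does the saddle point lie? Along the path the bonds change in one stage. Across the step, the three forming and breaking bonds have made 36% of their change in bond order on average at the transition state, and this is an early transition state.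

Which partner gives electrons? On the sulfur, the calculation shows 0.32 e on S3 at the reactant end of the path and 0.63 e on S3 at the transition state. The alkyne end has -0.21 e on C6 at the reactant end of the path and -0.36 e on C6 at the transition state.

How high is the step? Unless something else is named, an energy here is an electronic energy at ωB97X-D/def2-SVP on geometries from B3LYP-D3(BJ)/def2-SVP in the gas phase and a barrier is counted from the separated molecules. The calculation arrives at a barrier that comes to 7.8 kcal/mol above the separated molecules, in electronic energy at ωB97X-D/def2-SVP//B3LYP-D3(BJ)/def2-SVP in the gas phase. What does it cost to bend each partner into shape, and what does their contact return? The electronic distortion energy of partner A at B3LYP-D3(BJ)/def2-SVP in the gas phase, 18.6 kcal/mol, is larger than that of partner B, 13.3 kcal/mol. In this partition, the 18.6 kcal/mol of electronic energy to distort partner A, the 13.3 kcal/mol of electronic energy to distort partner B and the electronic interaction energy of -29.2 kcal/mol between them add up to the barrier of 2.7 kcal/mol in electronic energy above the separated molecules at B3LYP-D3(BJ)/def2-SVP in the gas phase. Where does the step end? The two sides are separated by a reaction energy that comes to -28.8 kcal/mol between the separate, relaxed molecules of the two sides, in electronic energy at ωB97X-D/def2-SVP//B3LYP-D3(BJ)/def2-SVP in the gas phase.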